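`O=[C:3]1[CH:5]=[C:6](c2ccccc2)[C@H:4]1C1CC1`

A: The bonds at stake are C3-C4, C3-C5, C6-C4 and C5-C6, in `O=[C:3]1[CH:5]=[C:6](c2ccccc2)[C@H:4]1C1CC1>>O=[C:3]=[CH:5]/[C:6](c1ccccc1)=[CH:4]/C1CC1`.

B: Which of those is actually cut, and which merely change their order?

A: C3-C4 breaks. C3-C5 rises to a double bond. C6-C4 rises to a double bond. C5-C6 drops to a single bond. No new bond forms between atoms that were apart.

B: Read the left side for me. What hangs on that ring?

A: The reactant has a four-membered ring. C3 carries the oxygen, C6 the phenyl group and C4 the cyclopropyl group. C4 is a stereocentre on the left and a double-bond carbon on the right.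

B: And the right side is open-chain at those four carbons?

A: Yes, C3, C5, C6 and C4 form a chain there, with the oxygen still on C3. As drawn, from left to right, this step is an electrocyclic ring opening of a cyclobutenone to a vinylketene.

B: Where does the geometry of the saddle point come from?

A: The saddle point and the minima on both sides were optimised at B3LYP-D3(BJ)/def2-SVP. The levels B3LYP/def2-SVP and PBE0-D3(BJ)/def2-SVP are single points on those structures.

B: Then two questions are open. What does each other level do to the barrier, and how high is the barrier at each level?

A: Let us settle the convention. In this discussion, energies are given in electronic energy at B3LYP-D3(BJ)/def2-SVP in the gas phase, unless something else is named, and a barrier is counted from the reactant at its lowest located minimum.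

B: Take B3LYP/def2-SVP to begin with. What happens to the barrier there?

A: Going from B3LYP-D3(BJ)/def2-SVP to B3LYP/def2-SVP//B3LYP-D3(BJ)/def2-SVP, in electronic energy in the gas phase, moves the barrier, counted from the reactant at its lowest located minimum, by 0.3 kcal/mol, which counts as about the same.

B: And the step to PBE0-D3(BJ)/def2-SVP?

A: Going from B3LYP-D3(BJ)/def2-SVP to PBE0-D3(BJ)/def2-SVP//B3LYP-D3(BJ)/def2-SVP, in electronic energy in the gas phase, raises the barrier, counted from the reactant at its lowest located minimum, by 2.6 kcal/mol.

B: Now the barriers themselves, level by level.

A: Keeping the structures of the saddle point and of the minima on both sides as B3LYP-D3(BJ)/def2-SVP gave them, the barrier in electronic energy above the reactant at its lowest located minimum in the gas phase is 23.7 kcal/mol at B3LYP-D3(BJ)/def2-SVP, 24.0 kcal/mol at B3LYP/def2-SVP and 26.3 kcal/mol at PBE0-D3(BJ)/def2-SVP.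

B: That leaves the two ends of the step. How do the closed ring `O=C1C=C(c2ccccc2)[C@H]1C1CC1` and the open chain `O=C=C/C(=C/C1CC1)c1ccccc1` stand against each other?

A: At the level of the geometry, the calculation has a reaction energy of 0.0 kcal/mol in electronic energy between the separate, relaxed molecules of the two sides at B3LYP-D3(BJ)/def2-SVP in the gas phase.

B: And at the first single point?

A: There the step comes out with a reaction energy of 0.5 kcal/mol in electronic energy between the separate, relaxed molecules of the two sides at B3LYP/def2-SVP//B3LYP-D3(BJ)/def2-SVP in the gas phase.

B: The remaining one?

A: For that one, the two ends stand at a reaction energy of 4.5 kcal/mol in electronic energy between the separate, relaxed molecules of the two sides at PBE0-D3(BJ)/def2-SVP//B3LYP-D3(BJ)/def2-SVP in the gas phase.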